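Look at what is drawn: `OC(=O)CC[C:5](N1Cc2ccccc2C1=O)C.N#C[CH:6]=[CH2:8]>>c1ccc2c(CN(C2=O)[C@:5]([CH2:8][CH:6]C#N)(CCC(=O)O)C)c1`. Take C5 now. It carries three bonds: to a methyl group, to a chain that ends in a carboxylic acid, and to a ring nitrogen that also bears a carbonyl group. On the other partner, C6 bears the cyano group, and C8 is the methylene end of the alkene.

In kind, the step is an attack of a carbon radical on an alkene bearing an acceptor group.

Which bonds change? You can read that off the drawing. One bond forms, C5-C8, and C8-C6 turns into a single bond. Nothing breaks as drawn. In the product, C5 bears four groups, and the unpaired electron sits on C6, beside the cyano group.

What stays open? How close are C5 and C8 in the transition state? How far has C8-C6 stretched there? And how high is the climb?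

Begin with the alkene in the reactant, which shows C8-C6 of length 1.33 Å at the start of the path. At the saddle point you find C5-C8 at 2.22 Å at the transition state, and beside it C8-C6 at 1.37 Å in the transition state. Now compare the product, which has C5-C8 at 1.55 Å at the product end and C8-C6 at 1.49 Å in the path's last minimum.

Next we need an energy scale: gas-phase free energy (298 K, 1 atm, Grimme's treatment of low modes) is meant, measured from the partners' complex.

Both geometries and energies were taken from the neural network potential OrbMol v2.

So how high is the climb to this transition state? You are looking at a barrier of 13.9 kcal/mol. And what of the balance between the two sides? For the step as a whole, the computation shows a reaction energy of -9.3 kcal/mol, between the minima at either end. Only one starting arrangement and conformer of the partners was followed. The potential mimics ωB97M-V in def2-TZVPD. The drawing leaves out a hydrogen bond from a hydroxyl hydrogen of the substrate to a nitrile nitrogen of the acrylonitrile, present at the start.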